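The methoxy member is `Br[C:4]#[N+:6][O-:2].CO[C:8]1=[CH:3]CCC1=O>>CO[C@:8]12C(=O)CC[C@H:3]1[O:2][N:6]=[C:4]2Br`; the methyl member is `Br[C:4]#[N+:6][O-:2].C[C:8]1=[CH:3]CCC1=O>>C[C@@:8]12C(=O)CC[C@@H:3]1[O:2][N:6]=[C:4]2Br`.

As drawn, from left to right, either reaction is a 1,3-dipolar cycloaddition of a nitrile oxide to an alkene.

In both reactions the same bromonitrile oxide meets a cyclopentenone, and the same labelled atoms react. In the nitrile oxide, bromine sits on C4, C4 is triple-bonded to N6, and N6 is bonded to O2; N6 carries a positive formal charge and O2 a negative one. The ring of the other partner consists of five carbon atoms: the carbonyl carbon, two methylene carbons and the alkene carbons C8 and C3. C8 is bonded directly to the carbonyl carbon, whereas C3 bears one hydrogen and is bonded to a methylene carbon. Two bonds form, C4-C8 and O2-C3. C4-N6 drops from a triple to a double bond, and C8-C3 drops to a single bond. The members differ in one group, the substituent on C8: a methoxy group, joined through its oxygen, in the methoxy member, and a methyl group in the methyl member. This group therefore stands directly on an atom that gains a bond. Each product is bicyclic: a new ring of five atoms, C8, C3, O2, N6 and C4, is fused to the cyclopentanone ring at C8-C3. Bromine remains on C4, the formal charges are gone, and C8 bears no hydrogen.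

A gap is called only where it is larger than 1.0 kcal/mol; the zero of both barriers is the separated molecules; the level B3LYP-D3(BJ)/def2-SVP and the gas phase apply to every barrier here; no structure is optimised anew for the other kind of energy: geometries and harmonic frequencies are those of B3LYP-D3(BJ)/def2-SVP; 298.15 K and 1 atm, ideal gas, are the conditions of the free energies; from two separated molecules a barrier in free energy also counts the free motion that is lost when the two move as one at the saddle point, which the electronic energy leaves out.

In electronic energy, the methoxy member has a barrier of 7.0 kcal/mol and the methyl member one of 5.0 kcal/mol, a gap of 2.0 kcal/mol with the methyl member as the lower.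

The methoxy member comes to a barrier of 19.9 kcal/mol in free energy, the methyl member to one of 18.4 kcal/mol, a gap of 1.5 kcal/mol with the methyl member as the lower.

The methoxy member's barrier moves by +12.9 kcal/mol from electronic energy to free energy, the methyl member's by +13.4 kcal/mol; the methyl member's barrier less the methoxy member's makes a gap of -2.0 kcal/mol before the change and of -1.5 kcal/mol after, a move of 0.5 kcal/mol.

Across 781 counted pairs of 884 reactions in this class, a gap moves by 0.4 kcal/mol in the median where a barrier moves by 13.0 kcal/mol (sizes alone), and by 0.8 kcal/mol or less in eight pairs of ten; the order that is called in electronic energy, in 445 pairs, stands in free energy in 367, is turned round in none and is too close to call in 78; this pair is among those counted.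

Where a further pair of the class comes in, the gap in free energy is estimated as the gap in electronic energy, plus or minus 0.8 kcal/mol in eight cases of ten; a single barrier is another matter: its median move, 13.0 kcal/mol, is at least twice the gap's, 0.4 kcal/mol; these numbers leave aside how near the harmonic treatment comes to the truth.

This pair's gap moves by 0.5 kcal/mol, within the allowance of 0.8 kcal/mol; the pair's order holds: the methyl member has the lower barrier in electronic energy and in free energy.

How often such an estimate holds was counted on some computed cases of the class; for further cases it may hold less often.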